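In `CCO[C@]1(C)C[C@H:4]2[CH:5]=[N:9][C@:7]1(C)[N:8]=[N:1]2>>CCO[C@]1(C)C[CH:4]=[CH:5][N:9]=[C:7]1C.[N:1]#[N:8]` two bonds have to be broken, C7-N8 and N1-C4, and no bond has to be made between atoms that are unbonded in the reactant. Four further bonds stay in place and change their order: C7-N9, N8-N1, C4-C5 and C5-N9.

What does the reactant look like as drawn? It is a bicycle with C4 and C7 as bridgeheads, linked by three bridges of two atoms each. One bridge is N1 and N8, joined by a double bond. The second is C5 and N9, also joined by a double bond. The third is a methylene group and the carbon that bears the ethoxy group and a methyl group. C7 carries a methyl group of its own, and C4 carries a hydrogen.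

What leaves? C7-N8 breaks and N1-C4 breaks, which frees the whole bridge of N1 and N8. N8-N1 rises to a triple bond, and the two atoms depart as dinitrogen, `N#N`.

What is left behind? The remaining bridges still close a ring of six atoms: C4, C5, N9, C7, the carbon with the ethoxy group and the methylene carbon. C7-N9 rises to a double bond. C5-N9 drops to a single bond. C4-C5 rises to a double bond. Each of C4 and C7 has four neighbours in the reactant and three in the product, `CCO[C@]1(C)CC=CN=C1C`.

Which parts stand aside? The bonds to the ethoxy group, to either methyl group and to the methylene group are absent from the list of bonds that change.

What does it cost to reach the saddle point of this step?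

Energies are electronic, at B3LYP-D3(BJ)/def2-SVP; the barrier is counted from the minimum at the reactant end of the path; each number in a solvent rests on single points at the gas-phase geometries and is set against the gas phase; 0.5 kcal/mol or less counts as about the same.

For the break-up of the bicycle the calculation finds a barrier of 6.2 kcal/mol in the gas phase.

Acetonitrile raises the barrier by 2.0 kcal/mol in the conductor-like model and raises it by 2.4 kcal/mol in SMD.

Toluene raises the barrier by 1.1 kcal/mol in the conductor-like model and raises it by 1.1 kcal/mol in SMD.

Acetonitrile leaves the barrier 0.9 kcal/mol above where toluene leaves it, both in the conductor-like model.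

Charges are IAO charges.

The labelled atoms are N1, C4, C5, C7, N8 and N9 of the reactant ring as drawn, and at them C7-N8 and N1-C4 break while C7-N9, N8-N1, C4-C5 and C5-N9 change their order.

Signs aside, the labelled atoms bear about as much charge at the transition state as at the reactant end of the path.

In every 100 steps computed alike whose labelled atoms bear about as much charge, signs aside, at the transition state, acetonitrile in the conductor-like model lowers the barrier in 48, raises it in 17 and leaves it about the same in 35: this step belongs to the 17 with the higher barrier; in SMD acetonitrile raises this step's barrier.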